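Which bonds have to be made and broken in `Clc1cccc([CH2:4][C:9]Cl)c1>>Clc1cccc(/[CH:4]=[CH:9]/Cl)c1`?

The step drawn here, read from left to right, is a 1,2-shift of hydrogen in a singlet carbene.

Two bonds to H4 are at stake. The H4-C4 bond breaks and the H4-C9 bond forms, so H4 passes between two carbon atoms that are bonded to each other. No bond to a chlorine atom and no bond of the benzene ring is among the changes.

What does the reactant look like? A benzene ring carries two substituents in a meta relationship: a chlorine atom and a two-carbon chain. C4 is the chain carbon attached to the ring, and C9 is the chain's outer carbon. The drawn structure has no formal charges.

What sits at C4? This methylene carbon has four neighbours: a ring carbon, C9, H4 and a second hydrogen that carries no label.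

What sits at C9? As drawn, this carbene carbon has two neighbours, C4 and a chlorine atom, and it bears no hydrogen. The halogen therefore stands on the atom that receives H4, while the aryl group stands on the atom that gives it up.

What is new in the product, an isomer of the reactant? C4-C9 rises to a double bond. C9 now bears the former H4 and its chlorine atom, and C4 bears the ring and the unnamed hydrogen. The structure is drawn with the chlorine atom on C9 and the ring on C4 trans across that double bond.

The geometries come from B3LYP-D3(BJ)/def2-SVP; the barriers, electronic energies in the gas phase, count from the reactant at its lowest located minimum.

The barrier of this step: 7.6 kcal/mol at B3LYP/def2-SVP; 8.9 kcal/mol at B3LYP-D3(BJ)/def2-SVP; the move, +1.3 kcal/mol.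

Of its class 117 steps are computed alike: for them that move has a median of +0.3 kcal/mol, and eight of ten lie between 0.0 kcal/mol and +1.3 kcal/mol: this step lies at the upper edge of that span.

The class's median move, +0.3 kcal/mol, is small: what counts on a next step of this class computed alike is the allowance: the barrier at B3LYP/def2-SVP with the median added came within 1.0 kcal/mol of the barrier at B3LYP-D3(BJ)/def2-SVP in eight of ten or more of these steps.

This step's own sum, 7.9 kcal/mol, misses its barrier at B3LYP-D3(BJ)/def2-SVP by 1.0 kcal/mol: within the allowance; taken as it is, the barrier at B3LYP/def2-SVP misses that at B3LYP-D3(BJ)/def2-SVP by 1.3 kcal/mol; this step is one of the 117 steps counted.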